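Two bonds have to form in `Clc1ccc([C:5]#[CH:7])cc1.Cl[B:8](Cl)[Cl:1]>>Clc1ccc(/[C:5](=[CH:7]/[Cl:1])[B:8](Cl)Cl)cc1`, C5-B8 and C7-Cl1, and one has to break, B8-Cl1. On the left, C5 carries the chlorinated benzene ring, C7 carries the hydrogen, and C5-C7 is drawn as a triple bond. B8 carries three chlorine atoms, among them Cl1. On the right, C5 holds B8 and the ring, C7 holds Cl1 and the hydrogen, B8 keeps two chlorine atoms, and C5-C7 is drawn as a double bond. Cl1 thus passes from B8 to C7, and B8 attaches to C5. The chlorine atom on the benzene ring stays where it is drawn.

The step drawn here, read from left to right, is a haloboration of an alkyne, boron and the halogen adding to one side over four centres.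

The saddle point and the minima on both sides were optimised at B3LYP-D3(BJ)/def2-SVP in the gas phase. Every other level in this discussion is a single-point energy on those structures. Two questions are open. How high is the saddle point at the level of its own geometry? And how far does that number differ when the structures stay fixed and the energy alone is evaluated at other levels?

For the energies, unless something else is named, barriers are counted from the separated molecules and given in electronic energy, in the gas phase, at B3LYP-D3(BJ)/def2-SVP. The step carries a barrier of 15.9 kcal/mol at B3LYP-D3(BJ)/def2-SVP in the gas phase, in electronic energy, above the separated molecules. Its two sides are separated by a -17.9 kcal/mol reaction energy at B3LYP-D3(BJ)/def2-SVP in the gas phase, in electronic energy, between the separate, relaxed molecules of the two sides.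

Take the basis set next, and leave the functional as it is. The step here has a barrier of 15.2 kcal/mol at B3LYP-D3(BJ)/6-31G(d)//B3LYP-D3(BJ)/def2-SVP in the gas phase, in electronic energy, above the separated molecules. For its two sides there is a -19.6 kcal/mol reaction energy at B3LYP-D3(BJ)/6-31G(d)//B3LYP-D3(BJ)/def2-SVP in the gas phase, in electronic energy, between the separate, relaxed molecules of the two sides. In electronic energy in the gas phase, the change from B3LYP-D3(BJ)/def2-SVP to B3LYP-D3(BJ)/6-31G(d)//B3LYP-D3(BJ)/def2-SVP moves the barrier, counted from the separated molecules, by 0.7 kcal/mol: the two values count as about the same.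

What happens when the functional and the basis set are exchanged at once? The step has a barrier of 16.4 kcal/mol at PBE0-D3(BJ)/def2-TZVP//B3LYP-D3(BJ)/def2-SVP in the gas phase, in electronic energy, above the separated molecules. Its two sides come with a -19.0 kcal/mol reaction energy at PBE0-D3(BJ)/def2-TZVP//B3LYP-D3(BJ)/def2-SVP in the gas phase, in electronic energy, between the separate, relaxed molecules of the two sides. In electronic energy in the gas phase, the change from B3LYP-D3(BJ)/def2-SVP to PBE0-D3(BJ)/def2-TZVP//B3LYP-D3(BJ)/def2-SVP moves the barrier, counted from the separated molecules, by 0.5 kcal/mol: the two values count as about the same.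

Two levels remain, each with a functional and a basis set of its own. With M06-2X/6-311+G(d,p), the step has a barrier of 20.5 kcal/mol at M06-2X/6-311+G(d,p)//B3LYP-D3(BJ)/def2-SVP in the gas phase, in electronic energy, above the separated molecules. Its two sides come with a -14.0 kcal/mol reaction energy at M06-2X/6-311+G(d,p)//B3LYP-D3(BJ)/def2-SVP in the gas phase, in electronic energy, between the separate, relaxed molecules of the two sides. In electronic energy in the gas phase, the change from B3LYP-D3(BJ)/def2-SVP to M06-2X/6-311+G(d,p)//B3LYP-D3(BJ)/def2-SVP raises the barrier, counted from the separated molecules, by 4.6 kcal/mol.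

One level is left on these structures. The step has a barrier of 22.4 kcal/mol at ωB97X-D/def2-TZVP//B3LYP-D3(BJ)/def2-SVP in the gas phase, in electronic energy, above the separated molecules. Its two sides come with a -15.3 kcal/mol reaction energy at ωB97X-D/def2-TZVP//B3LYP-D3(BJ)/def2-SVP in the gas phase, in electronic energy, between the separate, relaxed molecules of the two sides. In electronic energy in the gas phase, the change from B3LYP-D3(BJ)/def2-SVP to ωB97X-D/def2-TZVP//B3LYP-D3(BJ)/def2-SVP raises the barrier, counted from the separated molecules, by 6.5 kcal/mol.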